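`FC(F)(F)[C:1]([CH:4]=[CH2:7])=[CH2:3].C/[N:6]=[CH:5]/c1ccncc1`

I have two bonds to make, C7-C5 and C3-N6, in `FC(F)(F)[C:1]([CH:4]=[CH2:7])=[CH2:3].C/[N:6]=[CH:5]/c1ccncc1>>C[N:6]1[CH2:3][C:1](C(F)(F)F)=[CH:4][CH2:7][C@@H:5]1c1ccncc1`, and none to break outright. C1-C3 drops to a single bond, C7-C4 drops to a single bond, C5-N6 drops to a single bond, and C4-C1 rises to a double bond. The trifluoromethyl group stays on C1. The methyl group stays on N6, and the pyridine ring stays on C5. As drawn, from left to right, this step is a hetero-Diels-Alder reaction of a diene with a heterodienophile.

Now I pin down the structures. The saddle point and the minima on both sides were optimised at B3LYP-D3(BJ)/def2-SVP, in gas phase. At the saddle point the reacting atoms form a ring of six atoms, and the shape is exo. Every other level I take up is a single point on those geometries. That leaves me three questions. How high is the barrier at the level of the geometry? What is the reaction energy there? How far does each number differ at the other levels?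

I fix my terms before I touch an energy: unless something else is named, an energy here is an electronic energy at B3LYP-D3(BJ)/def2-SVP in the gas phase and a barrier is counted from the separated molecules. The calculation puts this step at a barrier of 10.1 kcal/mol above the separated molecules, in electronic energy at B3LYP-D3(BJ)/def2-SVP in the gas phase. Between the two sides stands a -34.4 kcal/mol reaction energy between the separate, relaxed molecules of the two sides, in electronic energy at B3LYP-D3(BJ)/def2-SVP in the gas phase. That is my reference pair.

I move on to M06-2X/6-31G(d). What does the barrier come to? The step now shows a barrier of 13.4 kcal/mol above the separated molecules, in electronic energy at M06-2X/6-31G(d)//B3LYP-D3(BJ)/def2-SVP in the gas phase. I note the shift: in electronic energy in the gas phase, the change from B3LYP-D3(BJ)/def2-SVP to M06-2X/6-31G(d)//B3LYP-D3(BJ)/def2-SVP raises the barrier, counted from the separated molecules, by 3.3 kcal/mol. And the reaction energy? Here I get a -38.2 kcal/mol reaction energy between the separate, relaxed molecules of the two sides, in electronic energy at M06-2X/6-31G(d)//B3LYP-D3(BJ)/def2-SVP in the gas phase.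

I stay with that name and take the next basis set, M06-2X/def2-TZVP. Same two questions, in the same order. The saddle point now comes out with a barrier of 16.0 kcal/mol above the separated molecules, in electronic energy at M06-2X/def2-TZVP//B3LYP-D3(BJ)/def2-SVP in the gas phase. Against my reference, in electronic energy in the gas phase, the change from B3LYP-D3(BJ)/def2-SVP to M06-2X/def2-TZVP//B3LYP-D3(BJ)/def2-SVP raises the barrier, counted from the separated molecules, by 5.9 kcal/mol. The two sides stand at a -33.1 kcal/mol reaction energy between the separate, relaxed molecules of the two sides, in electronic energy at M06-2X/def2-TZVP//B3LYP-D3(BJ)/def2-SVP in the gas phase.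

One level remains, ωB97M-V/def2-TZVP, with another functional. I ask the same things once more. For the barrier I have a barrier of 17.3 kcal/mol above the separated molecules, in electronic energy at ωB97M-V/def2-TZVP//B3LYP-D3(BJ)/def2-SVP in the gas phase. For the two sides I have a -34.7 kcal/mol reaction energy between the separate, relaxed molecules of the two sides, in electronic energy at ωB97M-V/def2-TZVP//B3LYP-D3(BJ)/def2-SVP in the gas phase. The shift closes my list: in electronic energy in the gas phase, the change from B3LYP-D3(BJ)/def2-SVP to ωB97M-V/def2-TZVP//B3LYP-D3(BJ)/def2-SVP raises the barrier, counted from the separated molecules, by 7.2 kcal/mol.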